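In `CCC(=O)[C:1]1=[CH:2][C:8](=O)[C:9](=[O:4])[O:7]1>>CCC(=O)[C:1]([CH:2]=[C:8]=O)=[O:7].[C-:9]#[O+:4]`, C1 carries a propanoyl group outside the ring, C8 and C9 each carry a carbonyl oxygen, and O7 stands between C1 and C9. As drawn, from left to right, this step is a loss of carbon monoxide from a furan-2,3-dione to an alpha-oxoketene.

The reactant `CCC(=O)[C:1]1=[CH:2][C:8](=O)[C:9](=[O:4])[O:7]1` is a five-membered ring with the atoms in the order C1, C2, C8, C9, O7, and the bond from O7 to C1 closes it. Four ring atoms are carbon and one is oxygen. C1 and C2 share the carbon-carbon double bond of the ring, and C2 bears one hydrogen. C8 is a ketone carbon, bonded to C2 and C9 and doubly bonded to an oxygen outside the ring. C9 is a carbonyl carbon with O4 as its oxygen, and its bond to O7 completes a ring ester. C8 and C9 are directly bonded, a pair of adjacent carbonyl carbons. The propanoyl group places a ketone carbonyl directly on C1, and its ethyl end takes no part in the bond changes.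

Two ring bonds break, O7-C9 and C9-C8, and both belong to C9. The ring opens, and C9 departs with O4 as `[C-:9]#[O+:4]`, in which C9-O4 rises to a triple bond. In the open-chain product `CCC(=O)[C:1](=[O:7])[CH:2]=[C:8]=O`, O7-C1 rises to a double bond, giving a new ketone carbonyl at C1 beside the propanoyl carbonyl. C2-C1 drops to a single bond. C8-C2 rises to a double bond, and C8 with its oxygen becomes the ketene carbon, while C2 keeps its hydrogen.

Electronic energies in the gas phase, barriers from the reactant at its lowest located minimum; both levels on geometries from B3LYP-D3(BJ)/def2-SVP. This step's barrier reads 24.5 kcal/mol at B3LYP/def2-SVP and 24.4 kcal/mol at B3LYP-D3(BJ)/def2-SVP, a move by -0.1 kcal/mol. Among the 219 steps of its class computed alike the median move is -0.5 kcal/mol; between -1.0 kcal/mol and -0.2 kcal/mol lie eight of ten: this step lies over the upper end of that span. The class's median move, -0.5 kcal/mol, is small: what counts on a next step of this class computed alike is the allowance: the barrier at B3LYP/def2-SVP with the median added came within 0.5 kcal/mol of the barrier at B3LYP-D3(BJ)/def2-SVP in eight of ten or more of these steps. For this step too the sum came within the allowance: 24.0 kcal/mol, 0.4 kcal/mol from its barrier at B3LYP-D3(BJ)/def2-SVP.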